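In `Cc1ccc([C:2](=[CH:3]/[CH:8]=[CH2:1])/[CH:9]=[CH:5]\[CH3:10])cc1>>Cc1ccc([C:2](/[CH:3]=[CH:8]\[CH3:1])=[CH:9]/[CH:5]=[CH2:10])cc1` one bond has to be made and one broken: H10-C1 forms and H10-C10 breaks. The seven carbons C1, C8, C3, C2, C9, C5 and C10 make up one open chain, and C2 carries the aryl ring with its methyl group. On the left, C1 is a methylene end and C10 a methyl group; on the right, the two have traded these roles. The double bonds of the chain move as well. C10-C5 rises to a double bond, C9-C2 rises to a double bond, and C3-C8 rises to a double bond. C5-C9 drops to a single bond, C2-C3 drops to a single bond, and C8-C1 drops to a single bond. Written without labels, the two sides are one and the same compound.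

As drawn, from left to right, this step is a [1,7]-sigmatropic hydrogen shift.

The saddle point and the minima on both sides were optimised at B3LYP-D3(BJ)/def2-SVP in the gas phase, and each other level in this account is a single point on those geometries. How high is the barrier for this shift at the level of the geometry? What does a single point with another basis set give for this one saddle point, and what does a single point with another functional and another basis set give? What energy separates the two sides?

What follows is electronic energy at B3LYP-D3(BJ)/def2-SVP in the gas phase wherever nothing else is named, with each barrier counted from the reactant at its lowest located minimum. H10 on its way from C10 to C1 crosses a barrier in electronic energy above the reactant at its lowest located minimum at B3LYP-D3(BJ)/def2-SVP in the gas phase that comes to 20.8 kcal/mol. The single point with the other basis set yields a barrier in electronic energy above the reactant at its lowest located minimum at B3LYP-D3(BJ)/6-31G(d)//B3LYP-D3(BJ)/def2-SVP in the gas phase that comes to 21.9 kcal/mol. The single point with another functional and another basis set yields a barrier in electronic energy above the reactant at its lowest located minimum at PBE0-D3(BJ)/def2-TZVP//B3LYP-D3(BJ)/def2-SVP in the gas phase that comes to 20.5 kcal/mol.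

Now the two sides of the step. The optimisation itself returns a 0.0 kcal/mol reaction energy in electronic energy between the separate, relaxed molecules of the two sides at B3LYP-D3(BJ)/def2-SVP in the gas phase. The first single point returns a 0.0 kcal/mol reaction energy in electronic energy between the separate, relaxed molecules of the two sides at B3LYP-D3(BJ)/6-31G(d)//B3LYP-D3(BJ)/def2-SVP in the gas phase. The second single point returns a 0.0 kcal/mol reaction energy in electronic energy between the separate, relaxed molecules of the two sides at PBE0-D3(BJ)/def2-TZVP//B3LYP-D3(BJ)/def2-SVP in the gas phase.

What remains is the shift of the barrier against the geometry's own level, taken in the same order. For the single point with the other basis set, set against B3LYP-D3(BJ)/def2-SVP, B3LYP-D3(BJ)/6-31G(d)//B3LYP-D3(BJ)/def2-SVP raises the barrier, counted from the reactant at its lowest located minimum, by 1.2 kcal/mol, both in electronic energy in the gas phase. For the single point with another functional and another basis set, set against B3LYP-D3(BJ)/def2-SVP, PBE0-D3(BJ)/def2-TZVP//B3LYP-D3(BJ)/def2-SVP moves the barrier, counted from the reactant at its lowest located minimum, by 0.2 kcal/mol, which counts as about the same, both in electronic energy in the gas phase.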